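The bonds to be made and broken carry the labels of `[C@@H]12[C@H]3N1[C@@H:4]([CH2:8]2)[C@H:6]3[OH:7]>>[H][H].[C@@H]12[C@H]([CH:6]=[O:7])N1[CH:4]=[CH:8]2`: H7-H8 is made, and C8-H8, C6-C4 and O7-H7 are broken. A hydrogen-hydrogen bond forms, a carbon-carbon bond breaks, a carbon-hydrogen bond breaks, a hydrogen-oxygen bond breaks, a carbon-carbon single bond becomes a double bond and a carbon-oxygen single bond becomes a double bond: this step and the other members of its class, steps that start from one molecule, taken from two public data sets and computed anew, share this pattern of bonds. The class takes in which changing bonds share an atom and leaves out all else in a structure; in size the members go up to 8 non-hydrogen atoms.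

What are you looking at on the left? A tricyclic amine with six ring atoms, five carbons and one nitrogen, and a hydroxyl group on C6. The nitrogen bears no hydrogen. It is bonded to C4 and to two unlabelled carbons, and those two carbons are bonded to each other, which closes a three-membered ring. C4 is a methine carbon, bonded to the nitrogen, to C6 and to C8. C8 is a methylene carbon, with H8 as one of its two hydrogens, and it links C4 to one unlabelled carbon. C6 bears one hydrogen and O7, and it links C4 to the other unlabelled carbon. And where does H7 sit? On O7, as the hydroxyl hydrogen. At the saddle point, H7, H8, C8, C4, C6 and O7 form a ring of six atoms.

What do you get on the right? Molecular hydrogen and `[O:7]=[CH:6][C@H]1[C@H]2[CH:8]=[CH:4]N21`. C8-C4 rises to a double bond, inside a four-membered ring with the nitrogen and an unlabelled carbon. O7-C6 rises to a double bond as well, and C6 is now the carbon of an aldehyde group on the other unlabelled carbon.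

The two barriers told here count from the minimum at the reactant end of the path; in this class one molecule passes through the saddle point; all at B3LYP-D3(BJ)/def2-SVP, geometries and harmonic frequencies too, as an ideal gas at 298.15 K and 1 atm. From electronic to Gibbs free energy a barrier adds three changes: zero-point energy, thermal enthalpy, and entropy times minus the temperature. For this step the calculation gives 78.6 kcal/mol in electronic energy and 71.9 kcal/mol in free energy: its correction is -6.7 kcal/mol. The class is counted over 41 steps: their median correction is -7.5 kcal/mol, and four in five of them fall between -8.7 kcal/mol and -5.5 kcal/mol; the step told here lies inside that range. Taking 7.5 kcal/mol off the electronic barrier of each of these steps gave the one in free energy to within 2.0 kcal/mol in at least four cases in five: the margin to keep. Here: 78.6 kcal/mol less 7.5 kcal/mol leaves 71.1 kcal/mol, against 71.9 kcal/mol computed: 0.8 kcal/mol apart, inside the margin. B3LYP-D3(BJ)/def2-SVP puts this step's electronic barrier too low: on the same geometries ωB97M-V/def2-TZVP gives 88.5 kcal/mol.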